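The bonds to sort out carry their atom labels in the reaction as drawn: `COC(=O)C[n:2]1[n:6][n:7][c:9](C(F)(F)F)[n:8]1>>COC(=O)C[N-:2][N+:8]#[C:9]C(F)(F)F.[N:6]#[N:7]`. No bond forms between atoms that started apart. C9-N7 and N2-N6 have to break, and those two cuts open the ring at two places. C9-N8, N6-N7 and N8-N2 stay in place as connections.

The starting material is a ring of five atoms, four nitrogens and one carbon, and the path round it runs N2, N6, N7, C9, N8 and back to N2. N2 carries the side chain, a methylene group joined to a methyl ester. C9 carries the trifluoromethyl group. N6, N7 and N8 carry no substituent at all. The ester arm and the trifluoromethyl group stand outside the ring, and no bond in either of them changes.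

Cut the ring at C9-N7 and at N2-N6 and it comes apart into two molecules. One holds N6 and N7 alone, drawn with a triple bond between them: dinitrogen, `N#N`. The other keeps N2, N8 and C9 as an open chain: `COC(=O)C[N-:2][N+:8]#[C:9]C(F)(F)F`. In that chain N8 stands between the other two atoms, C9 keeps the trifluoromethyl group and N2 keeps the ester arm. N8 and C9 are drawn with a triple bond, N8 carries a formal plus charge and N2 a formal minus charge. That drawing is a nitrile imine, and its charges cancel, so the chain is neutral overall, like the ring it came from. One molecule goes in and two come out, and nothing else takes part.

How high is the saddle point between the ring and these two products?

No structure was relaxed in a solvent: each number there rests on single points at the gas-phase geometries and is set against the gas phase; energies are electronic, at B3LYP-D3(BJ)/def2-SVP, the barrier counted from the minimum at the reactant end of the path; 0.5 kcal/mol or less counts as about the same. For the step from the ring to the two products, the calculation finds a barrier of 43.2 kcal/mol in the gas phase. In the conductor-like model acetonitrile raises the barrier by 3.6 kcal/mol and toluene raises it by 2.0 kcal/mol. In SMD acetonitrile raises the barrier by 5.1 kcal/mol and toluene raises it by 3.0 kcal/mol. Between the conductor-like model and SMD the barrier differs most for acetonitrile: by 1.5 kcal/mol, SMD's being the higher. Charges are IAO charges. The labelled atoms are N2, N6, N7, N8 and C9, the ring atoms of the reactant as drawn, and the bonds that change at them are C9-N7 and N2-N6, which break, and C9-N8, N6-N7 and N8-N2, which change in bond order. At the transition state the labelled atoms bear 0.45 e less charge, signs aside, than at the reactant end of the path. In every 100 steps computed alike whose labelled atoms bear over 0.10 e less charge, signs aside, at the transition state, acetonitrile in the conductor-like model lowers the barrier in 31, raises it in 33 and leaves it about the same in 36: this step belongs to the 33 with the higher barrier; in SMD acetonitrile raises this step's barrier.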